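What can be read off `CCO/[CH:4]=[CH:2]\[O:7][CH2:8]/[CH:9]=[CH:5]/C` before any energy is known? C4 carries an ethoxy group and is joined by a double bond to C2, which bears the ether oxygen O7. O7 is bonded to the methylene carbon C8, and the double bond C9-C5 next to it ends in a methyl group on C5. To reach `CCO[C@@H:4]([C@@H:5](C)[CH:9]=[CH2:8])[CH:2]=[O:7]`, C4-C5 forms and O7-C8 breaks. C2-O7 rises to a double bond, and C8-C9 rises to a double bond. C4-C2 drops to a single bond, and C9-C5 drops to a single bond. The reacting atoms form a ring of six at the transition state, in a chair shape.

What would one say about the height of the barrier from this alone? The forecaster reasoned that the ethoxy group on C4 should trim the barrier against a plain allyl vinyl ether. It thought that the methyl group on C5 would add some cost and some stabilisation, and that the two would roughly cancel. For the reaction energy, the forecaster expected the usual gain from trading a carbon-carbon double bond for a carbonyl group. It argued that losing the doubly alkoxylated alkene would take some of that gain back, and that the terminal alkene of the product would take back some too.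

A number needs its convention: unless something else is named, an energy here is an electronic energy at ωB97M-V/def2-TZVP on geometries from B3LYP-D3(BJ)/def2-SVP in the gas phase, and a barrier is counted from the reactant at its lowest located minimum. For this saddle point the calculation gives a barrier in electronic energy above the reactant at its lowest located minimum at ωB97M-V/def2-TZVP//B3LYP-D3(BJ)/def2-SVP in the gas phase that comes to 29.3 kcal/mol. On the barrier, the blind forecast of 29.0 kcal/mol for the barrier in electronic energy above the reactant at its lowest located minimum at ωB97M-V/def2-TZVP//B3LYP-D3(BJ)/def2-SVP in the gas phase lies 0.3 kcal/mol under the calculated value and counts as a hit. The two sides are separated by a reaction energy of -18.1 kcal/mol in electronic energy between the separate, relaxed molecules of the two sides at ωB97M-V/def2-TZVP//B3LYP-D3(BJ)/def2-SVP in the gas phase. The blind forecast of -15.0 kcal/mol for the reaction energy in electronic energy between the separate, relaxed molecules of the two sides at ωB97M-V/def2-TZVP//B3LYP-D3(BJ)/def2-SVP in the gas phase lies 3.1 kcal/mol over the calculated value.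

Which kind of energy is meant by "the barrier"? With vibrations counted at their zero point, going from electronic energy to electronic energy with zero-point energy at B3LYP-D3(BJ)/def2-SVP in the gas phase lowers the barrier, counted from the reactant at its lowest located minimum, by 1.4 kcal/mol. Next, going from electronic energy to enthalpy at B3LYP-D3(BJ)/def2-SVP in the gas phase lowers the barrier, counted from the reactant at its lowest located minimum, by 1.9 kcal/mol. The free energy of activation is the free energy of the transition state minus that of the reactant, the quantity that enters the rate constant in transition state theory. Here one finds a barrier in free energy (harmonic, 1 atm) above the reactant at its lowest located minimum at ωB97M-V/def2-TZVP//B3LYP-D3(BJ)/def2-SVP in the gas phase that comes to 30.3 kcal/mol. How are the low modes treated? With the other treatment there is a barrier in free energy (low modes after Grimme, 1 atm) above the reactant at its lowest located minimum at ωB97M-V/def2-TZVP//B3LYP-D3(BJ)/def2-SVP in the gas phase that comes to 29.1 kcal/mol. At the other standard state the result is a barrier in free energy (harmonic, 1 M) above the reactant at its lowest located minimum at ωB97M-V/def2-TZVP//B3LYP-D3(BJ)/def2-SVP in the gas phase that comes to 30.3 kcal/mol.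

What does the level do on the same geometries? Side by side, the barrier in electronic energy above the reactant at its lowest located minimum in the gas phase, always with the saddle point and the minima on both sides as optimised at B3LYP-D3(BJ)/def2-SVP, comes to 22.1 kcal/mol at B3LYP-D3(BJ)/def2-SVP, 25.8 kcal/mol at B3LYP/6-31G(d), 25.6 kcal/mol at PBE0-D3(BJ)/def2-SVP, 29.9 kcal/mol at ωB97X-D/def2-SVP and 29.3 kcal/mol at ωB97M-V/def2-TZVP. Does the medium matter? In the one case, going from the gas phase to the SMD (solvation model based on density) continuum model of acetonitrile at B3LYP-D3(BJ)/def2-SVP, in electronic energy, moves the barrier, counted from the reactant at its lowest located minimum, by 0.2 kcal/mol, which counts as about the same. In the other, going from the gas phase to the SMD (solvation model based on density) continuum model of toluene at B3LYP-D3(BJ)/def2-SVP, in electronic energy, moves the barrier, counted from the reactant at its lowest located minimum, by 0.2 kcal/mol, which counts as about the same.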